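In `CC(C)/[C:9](=[C:10](\C)[CH-:3][N+:1](C)=[CH2:8])[CH3:6]>>CC(C)[C:9](/[C:10](C)=[CH:3]\[N:1](C)[CH3:8])=[CH2:6]`, an isopropyl group sits on C9, next to the methyl carbon C6, and a methyl group sits on C10, next to the ylide carbon C3. The step drawn here, read from left to right, is a [1,6] shift of hydrogen from a methyl group, cis to the dipole on the far carbon of the vinyl group, to the methylene end of a vinyl azomethine ylide, giving an N-methyl-1-aminodiene. The reactant, `[CH2:8]=[N+:1](C)[CH-:3]/[C:10](C)=[C:9](\[CH3:6])C(C)C`, is an open-chain molecule with a formal positive charge on N1 and a formal negative charge on C3. Its methylene end, C8, is joined to N1 by a double bond, and a second double bond joins C9 to C10. The product, `[CH2:6]=[C:9](/[C:10](C)=[CH:3]\[N:1](C)[CH3:8])C(C)C`, is a single neutral molecule with the same atoms and no formal charges. The new bond on the product side is H6-C8, and the bond that is gone is H6-C6. C6, a methyl carbon in the reactant, becomes a terminal methylene carbon in the product. C8 makes the opposite change, from a methylene end to a methyl group on N1, which now carries two methyl groups. N1-C8 drops to a single bond, and C9-C10 drops to a single bond. C6-C9 rises to a double bond, and C10-C3 rises to a double bond. These two double bonds make up the diene, with N1 attached to its C3 end. The level is B3LYP-D3(BJ)/def2-SVP in the gas phase, for geometries and harmonic frequencies too; a reaction energy here is the product side's energy less the reactant side's, taken between the reactant and the product, each at its lowest located minimum; the class is one in which one molecule becomes another. This step's reaction energy is -22.3 kcal/mol in electronic energy and -21.5 kcal/mol with zero-point energy: a correction of +0.8 kcal/mol. Every vibration keeps some energy even at absolute zero, its zero-point energy, and the correction is the change of that energy; no molecule is gained or lost here, so the correction reflects stiffer or softer vibrations, not more or fewer of them. For the 17,607 computed steps of whatever class in which one molecule becomes another, the largest with 26 non-hydrogen atoms, the median of the corrections is 0.0 kcal/mol and four in five fall between -0.9 kcal/mol and +1.9 kcal/mol; for any such step of a class not counted here the rule by the count of molecules lets the electronic reaction energy stand as the estimate; margin 1.9 kcal/mol. The 127 steps counted for this class have their median correction at +1.0 kcal/mol, and four in five of the corrections lie between +0.6 kcal/mol and +1.6 kcal/mol; this step's own correction lies inside that range. For a further step of the class: add 1.0 kcal/mol to its electronic reaction energy to obtain the one with zero-point energy; margin 0.6 kcal/mol, that range's farthest reach from its median, which covers at least four in five of the counted steps; a margin here is on the correction alone, not on the reaction energy's own accuracy; a class whose margin is over half of its median (0.6 kcal/mol on 1.0 kcal/mol) settles the correction's sign in four cases of five and leaves its size between +0.6 kcal/mol and +1.6 kcal/mol: the sign carries over, the amount does not. Worked on this step, the rule by the count of molecules keeps -22.3 kcal/mol; the calculation has -21.5 kcal/mol; the two lie 0.8 kcal/mol apart, inside the count's margin of 1.9 kcal/mol. By the class's rule the estimate is -22.3 kcal/mol plus 1.0 kcal/mol, or -21.3 kcal/mol: a gap of 0.2 kcal/mol to the computed -21.5 kcal/mol, inside that rule's margin of 0.6 kcal/mol; the nearer estimate is the class's.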